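Which bonds are lost in the step below, which bonds change their drawn order, and which molecules stand on its two sides?

In the reaction `Fc1cc(F)cc(-c2ccccc2[C:10]2=[CH:6][C:9](=[O:7])[C:5](=[O:4])[O:1]2)c1>>Fc1cc(F)cc(-c2ccccc2[C:10]([CH:6]=[C:9]=[O:7])=[O:1])c1.[C-:5]#[O+:4]`, C5 carries the carbonyl oxygen O4 and the ring oxygen O1, C9 carries the carbonyl oxygen O7, and C10, the neighbour of O1, carries an aryl group. The step drawn here, read from left to right, is a loss of carbon monoxide from a furan-2,3-dione to an alpha-oxoketene.

The reactant `[O:7]=[C:9]1[CH:6]=[C:10](c2ccccc2-c2cc(F)cc(F)c2)[O:1][C:5]1=[O:4]` holds a five-membered ring with one oxygen atom and two adjacent carbonyl groups. In this ring O1 is bonded to C5 and C10, C5 to C9, and C9 to C6, and a double bond joins C6 and C10. C6 carries one hydrogen atom. The aryl group on C10 is a phenyl ring with a difluorophenyl group ortho to C10, and the two fluorine atoms stand meta to the bond between the two aryl rings.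

Two molecules stand on the product side. The first, `[O:7]=[C:9]=[CH:6][C:10](=[O:1])c1ccccc1-c1cc(F)cc(F)c1`, is an open chain: the aryl group sits on the ketone carbon C10, and C10 is bonded to C6, which leads on to the ketene end at C9 and O7. The second, `[C-:5]#[O+:4]`, is carbon monoxide, made of C5 and O4, drawn with a negative formal charge on C5 and a positive one on O4.

O1-C5 breaks, and C5-C9 breaks. The drawing shows no new bond between atoms that were apart in the reactant. O1-C10 rises to a double bond, which makes O1 the ketone oxygen. C9-C6 rises to a double bond, and C6-C10 drops to a single bond. C5-O4, double in the ring, is drawn triple in the small product.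

Both levels are run on one set of geometries, from B3LYP-D3(BJ)/def2-SVP; all energies are electronic energies in the gas phase; reaction energies are differences between the separate, relaxed molecules of the two sides. This step's reaction energy reads 20.1 kcal/mol at B3LYP/def2-SVP and 21.6 kcal/mol at B3LYP-D3(BJ)/def2-SVP: the reaction energy shifts by +1.5 kcal/mol. Over 350 counted steps of this class, the median shift is +3.0 kcal/mol, with eight of ten between +2.6 kcal/mol and +3.2 kcal/mol; this step is among those counted and lies under that span. Given a further step of the class, the estimate of the reaction energy at B3LYP-D3(BJ)/def2-SVP is the value at B3LYP/def2-SVP plus 3.0 kcal/mol; the margin is 0.4 kcal/mol, as far as that span reaches from the median; such a margin covers the move from one level to the other and says nothing of the error left at the second. This step by the rule: 20.1 kcal/mol plus 3.0 kcal/mol comes to 23.1 kcal/mol, where B3LYP-D3(BJ)/def2-SVP gives 21.6 kcal/mol; the difference, 1.5 kcal/mol, is outside the margin. With the geometries unchanged, a better level, ωB97M-V/def2-TZVP, gives this step a reaction energy of +13.5 kcal/mol.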